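`COC[NH2+:1][BH3-:7].C[C:6](CCC#N)=[O:9]`

Two bonds have to be made, H1-O9 and H7-C6, and two have to be broken, H1-N1 and B7-H7, in this reaction: `COC[NH2+:1][BH3-:7].C[C:6](CCC#N)=[O:9]>>COC[NH:1][BH2:7].C[C@@H:6](CCC#N)[OH:9]`. The step drawn here, read from left to right, is a transfer of two hydrogens from an amine borane to a carbonyl group.

Read the amine borane `[BH3-:7][NH2+:1]COC` atom by atom. N1 carries H1 and a second hydrogen, is bonded to B7 and bears a methoxymethyl group. B7 carries H7 and two other hydrogens. As drawn, N1 has a formal plus charge and B7 a formal minus charge. In the carbonyl compound `C[C:6](=[O:9])CCC#N`, C6 is double-bonded to O9 and also holds a methyl group and a chain of two methylene groups that ends in a cyano group.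

So H1 has to pass from N1 to O9, and H7 from B7 to C6. C6-O9 drops to a single bond, and C6 becomes a stereocentre with the configuration drawn in `C[C@H](O)CCC#N`. On the other side stands `[BH2:7][NH:1]COC`, where the formal charges are gone, N1 keeps one hydrogen and B7 keeps two. The methoxymethyl group and the cyano group hold none of the bonds drawn as changing.

H1 and H7 are the atoms to follow along the path. Unless the sentence names something else, read every energy as electronic energy at B3LYP-D3(BJ)/def2-SVP in the gas phase and every barrier as measured from the complex of the two partners. The bond orders are of Wiberg's kind, in the IAO basis. For these two hydrogens, the point at 3% of the stretch of the path in which the bonds change has an electronic energy at B3LYP-D3(BJ)/def2-SVP in the gas phase of 5.2 kcal/mol above the complex of the two partners, with 1.71 Å for H1-O9 (bond order 0.09), 2.06 Å for H7-C6 (0.05), 1.03 Å for H1-N1 (0.81), 1.23 Å for B7-H7 (0.90).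

H1 and H7 both change partners in this one step, and the path between its two ends passes over a transition state. Where does the transition state lie? The transition state lies at 36% of the stretch of the path in which the bonds change.

How high does that saddle point stand? The calculation gives a barrier that comes to 12.9 kcal/mol above the complex of the two partners, in electronic energy at B3LYP-D3(BJ)/def2-SVP in the gas phase. Beside it stands a barrier that comes to 17.2 kcal/mol above the complex of the two partners, in electronic energy at ωB97M-V/def2-TZVP//B3LYP-D3(BJ)/def2-SVP in the gas phase.

The bonds to judge at the saddle point are H1-O9, H7-C6, H1-N1 and B7-H7. Is the transition state early, central or late by their bond orders? Early or late is judged here by the bond orders: on average the four forming and breaking bonds have come 41% of their way at the transition state (early under 40%, late over 60%), which makes it central; the place on the way, in per cent of the stretch, is a second measure. Along the path the bonds change in one stage.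

O9 and C6 are the atoms to look at next, and with them N1 and B7. For these four atoms, the point at 77% of the stretch of the path in which the bonds change has an electronic energy at B3LYP-D3(BJ)/def2-SVP in the gas phase of 4.5 kcal/mol below the complex of the two partners, with 0.98 Å for H1-O9 (bond order 0.79), 1.11 Å for H7-C6 (0.85), 1.89 Å for H1-N1 (0.08), 1.82 Å for B7-H7 (0.09). The path goes on beyond the point at 77% of that stretch: the energy there is still 7.2 kcal/mol above the minimum at the product end of the path. The computed path has a -11.7 kcal/mol reaction energy between the minima at the two ends of the path, in electronic energy at B3LYP-D3(BJ)/def2-SVP in the gas phase.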